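Let's begin with what the forecaster had in front of it. It could see the drawing, `FC(F)(F)c1cccc([C:9](=[O:5])[CH2:3][SiH3:1])c1>>FC(F)(F)c1cccc([C:9]([O:5][SiH3:1])=[CH2:3])c1`, and it knew which bonds change, the level and the medium; it saw no number of the calculation.

The step drawn here, read from left to right, is a 1,3-shift of a silyl group from carbon to oxygen.

We read the drawing together. On the left, C3 carries the silyl group and stands next to the carbonyl carbon C9, with O5 double-bonded to C9. On the right, the silyl group sits on O5 and C3 is a methylene end, double-bonded to C9. Si1-C3 breaks and Si1-O5 forms. C3-C9 rises to a double bond and C9-O5 drops to a single bond. C9 also carries the benzene ring, with the trifluoromethyl group in the meta position.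

The forecaster pictured silicon bridging C3 and O5 in one motion. It reasoned that silicon would tolerate this bridging by expanding its coordination. The cost should lie mainly in the small ring and in a carbon-silicon bond partly lost ahead of the new oxygen-silicon bond. The forecaster reasoned that the trifluoromethyl group would help oxygen carry its developing negative character and ease the barrier somewhat. It expected the breaking Si1-C3 to be stretched at the transition state. It expected the forming Si1-O5 to be the shorter of the two, since that bond should be intrinsically shorter. It judged that both bonds would stand about equally far along. The forecaster concluded that the transition state would be central.

Now we open the calculation. How high is the climb? Energies are given in free energy (low modes after Grimme, 1 M) at ωB97M-V/def2-TZVP//B3LYP-D3(BJ)/def2-SVP in the gas phase and a barrier is counted from the reactant at its lowest located minimum, unless something else is named. The calculation locates a saddle point with a single imaginary frequency of 483i cm-1. The path runs in one stage. The climb comes out as a 27.5 kcal/mol barrier at ωB97M-V/def2-TZVP//B3LYP-D3(BJ)/def2-SVP in the gas phase, in free energy (low modes after Grimme, 1 M), above the reactant at its lowest located minimum. The blind forecast of 26.0 kcal/mol for the barrier in free energy (low modes after Grimme, 1 M) above the reactant at its lowest located minimum at ωB97M-V/def2-TZVP//B3LYP-D3(BJ)/def2-SVP in the gas phase came out 1.5 kcal/mol too low, which counts as a hit. For the step as a whole, we have a reaction energy of -6.7 kcal/mol at ωB97M-V/def2-TZVP//B3LYP-D3(BJ)/def2-SVP in the gas phase, in free energy (low modes after Grimme, 1 M), between the reactant and the product, each at its lowest located minimum.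

Next, the geometry of the bonds that carry silicon. The path ends with an Si1-O5 distance of 1.69 Å at the product end of the path. The saddle point has an Si1-O5 distance of 1.93 Å at the transition state. The forecast of 2.00 Å for Si1-O5 came out 0.07 Å too long, which counts as a hit. On the carbon side, we begin from an Si1-C3 distance of 1.90 Å at the reactant end of the path. The optimised saddle point holds an Si1-C3 distance of 2.25 Å at the transition state. The forecast of 2.30 Å for Si1-C3 came out 0.05 Å too long, which counts as a hit.

We turn to the bonding, and the bond orders are of Wiberg's kind, in the IAO basis and the charges are IAO charges, at B3LYP-D3(BJ)/def2-SVP. At the saddle point we read a bond order of 0.45 for Si1-O5 at the transition state and a bond order of 0.42 for Si1-C3. Along the carbon-carbon-oxygen backbone the computed structure has a bond order of 1.34 for C3-C9 and a bond order of 1.35 for C9-O5.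

Let's put the charges on the board, atom by atom. Silicon starts as Si1 with a charge of 0.64 e at the reactant end of the path and stands as Si1 with a charge of 0.76 e at the transition state. For oxygen we write O5 with a charge of -0.40 e at the reactant end of the path, then O5 with a charge of -0.50 e at the transition state. For the methylene carbon we write C3 with a charge of -0.57 e at the reactant end of the path, then C3 with a charge of -0.52 e at the transition state.

What does the imaginary mode move? Si1-O5 makes up 32% of the stretching of the two forming and breaking bonds in the imaginary mode, and Si1-C3 makes up 68% of the stretching of the two forming and breaking bonds in the imaginary mode.

How far along is the step at its saddle point? Si1-O5 has made 56% of its change in bond order at the transition state, and Si1-C3 has made 54% of its change in bond order. On average the two forming and breaking bonds stand at 55% of their change in bond order. The blind forecast that the transition state would be central holds: the saddle point is central.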